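In `N#C/[CH:7]=[CH:5]/Cl.FC(F)(F)[C:2](=[O:4])[O:10][OH:1]>>N#C[C@@H:7]1[C@@H:5](Cl)[O:1]1.FC(F)(F)[C:2]([OH:4])=[O:10]`, C7-O1, C5-O1 and H1-O4 form, and O1-H1 and O1-O10 break. That makes five bonds, and three others change order as drawn.

Which atom is handed over? In the peroxy acid `[O:4]=[C:2]([O:10][OH:1])C(F)(F)F`, the chain runs from C2 through O10 to O1, and O1 carries H1. In the epoxide `N#C[C@H:7]1[O:1][C@@H:5]1Cl`, O1 is bonded to C7 and to C5 and to nothing else. O1 parts with both of its partners in the acid and takes two new ones on the carbon side. It is the only oxygen atom that crosses from one molecule to the other.

What happens to the carbon pair? In `N#C/[CH:7]=[CH:5]/Cl`, C7 carries the cyano group, C5 carries the chlorine, and a double bond joins them. C7-C5 drops to a single bond. That single bond remains, so C7, C5 and O1 close a three-membered ring, and each carbon keeps its substituent and its hydrogen.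

Where does H1 go? O4 is the carbonyl oxygen of the acid, bonded to C2 alone, and it is the atom that receives H1. C2-O4 drops to a single bond, and O10-C2 rises to a double bond. O10 has lost O1 and now serves as the carbonyl oxygen of `[O:10]=[C:2]([OH:4])C(F)(F)F`, and O4 is its hydroxyl oxygen. The two oxygens on C2 have traded roles, and the trifluoromethyl group stays on C2.

How many steps does this take? All these changes belong to the same step, with one saddle point between the complex of the two partners and the products.

How high is that saddle point? Energies are electronic, at B3LYP-D3(BJ)/def2-SVP; the barrier is counted from the complex of the two partners; each number in a solvent rests on single points at the gas-phase geometries and is set against the gas phase; 0.5 kcal/mol or less counts as about the same. In the calculation, the step has a barrier of 24.5 kcal/mol in the gas phase.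

Acetonitrile lowers the barrier by 4.2 kcal/mol in the conductor-like model and lowers it by 4.0 kcal/mol in SMD. Toluene lowers the barrier by 2.2 kcal/mol in the conductor-like model and lowers it by 1.6 kcal/mol in SMD. Acetonitrile leaves the barrier 2.0 kcal/mol below where toluene leaves it, both in the conductor-like model.

By charge is meant the IAO charge. The named atoms are C7 and C5, the two carbons of the double bond, and C2, O4, O10, O1 and H1, the carbonyl carbon, the carbonyl oxygen, the two peroxy oxygens and the peroxy hydrogen of the acid, and the bonds that change at them are C7-O1, C5-O1, H1-O4, O1-H1, O1-O10, O10-C2, C7-C5 and C2-O4. At the transition state the named atoms bear about as much charge, signs aside, as at the reactant end of the path. In every 100 steps computed alike whose named atoms bear about as much charge, signs aside, at the transition state, acetonitrile in the conductor-like model lowers the barrier in 47, raises it in 18 and leaves it about the same in 35: this step belongs to the 47 with the lower barrier; in SMD acetonitrile lowers this step's barrier.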